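What stands on the reacting atoms as drawn? In `COC(=O)[c:9]1o[cH:5][cH:8][cH:3]1.FC[CH:7]=[O:6]>>COC(=O)[C@:9]12O[C@H:5]([CH:8]=[CH:3]1)[O:6][C@@H:7]2CF`, the ester group sits on C9, a ring carbon beside the ring oxygen. C5 is the other ring carbon beside that oxygen and bears a hydrogen, and the fluoromethyl group sits on C7, the aldehyde carbon that carries O6. Which bonds have to change? C9-C7 forms and C5-O6 forms, C3-C8 rises to a double bond, and C7-O6, C3-C9 and C5-C8 drop to single bonds.

As drawn, from left to right, this step is a hetero-Diels-Alder reaction of a diene with a heterodienophile.

What could be judged from the structures alone? The forecaster reasoned that the ester would withdraw density from C9, the carbon that must bond to the electrophilic carbon C7. It judged this pairing mismatched, with weak polar help for the step. It thought the fluoromethyl group would help a little. For the energy of the whole step, the forecaster reasoned that the furan ring would give up its stabilisation. It expected two new sigma bonds to replace two pi bonds, with the products ending below the separated reactants.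

Which number answers the question of height? The level is ωB97M-V/def2-TZVP//B3LYP-D3(BJ)/def2-SVP in the gas phase, the energies are given in electronic energy and a barrier is counted from the separated molecules, unless something else is named. The path computed for this step runs through the endo saddle point. The saddle point gives a barrier that comes to 22.4 kcal/mol above the separated molecules, in electronic energy at ωB97M-V/def2-TZVP//B3LYP-D3(BJ)/def2-SVP in the gas phase. The blind forecast of 29.0 kcal/mol for the barrier in electronic energy above the separated molecules at ωB97M-V/def2-TZVP//B3LYP-D3(BJ)/def2-SVP in the gas phase lies 6.6 kcal/mol over the calculated value.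

Is bare electronic energy the quantity to ask for, though? Once the vibrations enter, the calculation has a barrier that comes to 24.5 kcal/mol above the separated molecules, in electronic energy with zero-point energy at ωB97M-V/def2-TZVP//B3LYP-D3(BJ)/def2-SVP in the gas phase. The enthalpy of activation is the difference in heat content between the saddle point and the separated molecules, electronic energy plus vibrational and thermal terms. That kind of energy yields a barrier that comes to 23.5 kcal/mol above the separated molecules, in enthalpy at ωB97M-V/def2-TZVP//B3LYP-D3(BJ)/def2-SVP in the gas phase. Free energy then brings a barrier that comes to 38.3 kcal/mol above the separated molecules, in free energy (harmonic, 1 atm) at ωB97M-V/def2-TZVP//B3LYP-D3(BJ)/def2-SVP in the gas phase. How much hangs on the handling of the low modes? Their treatment after Grimme leaves a barrier that comes to 38.6 kcal/mol above the separated molecules, in free energy (low modes after Grimme, 1 atm) at ωB97M-V/def2-TZVP//B3LYP-D3(BJ)/def2-SVP in the gas phase. And the standard state? Its change alone yields a barrier that comes to 36.4 kcal/mol above the separated molecules, in free energy (harmonic, 1 M) at ωB97M-V/def2-TZVP//B3LYP-D3(BJ)/def2-SVP in the gas phase.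

What does the choice of level do to the bare figure? Keeping the structures of the saddle point and of the minima on both sides as B3LYP-D3(BJ)/def2-SVP gave them, the barrier in electronic energy above the separated molecules in the gas phase is 20.7 kcal/mol at B3LYP-D3(BJ)/def2-SVP, 20.2 kcal/mol at B3LYP-D3(BJ)/6-31G(d), 22.0 kcal/mol at M06-2X/6-311+G(d,p), 19.2 kcal/mol at M06-2X/6-31G(d) and 22.4 kcal/mol at ωB97M-V/def2-TZVP. With B3LYP-D3(BJ)/def2-SVP as the reference, M06-2X/6-311+G(d,p)//B3LYP-D3(BJ)/def2-SVP gives a barrier, counted from the separated molecules, that is 1.3 kcal/mol higher, in electronic energy in the gas phase. With B3LYP-D3(BJ)/def2-SVP as the reference, M06-2X/6-31G(d)//B3LYP-D3(BJ)/def2-SVP gives a barrier, counted from the separated molecules, that is 1.5 kcal/mol lower, in electronic energy in the gas phase.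

What happens once a continuum surrounds the molecules? Acetonitrile comes first: going from the gas phase to a conductor-like polarizable continuum model of acetonitrile at B3LYP-D3(BJ)/def2-SVP, in electronic energy, raises the barrier, counted from the separated molecules, by 1.2 kcal/mol. Toluene comes next: going from the gas phase to a conductor-like polarizable continuum model of toluene at B3LYP-D3(BJ)/def2-SVP, in electronic energy, moves the barrier, counted from the separated molecules, by 0.7 kcal/mol: the two values count as about the same.

Where does the step lead? The calculation assigns it a reaction energy that comes to 2.7 kcal/mol between the separate, relaxed molecules of the two sides, in electronic energy at ωB97M-V/def2-TZVP//B3LYP-D3(BJ)/def2-SVP in the gas phase. As for the energy of the whole step, the blind forecast of -5.0 kcal/mol for the reaction energy in electronic energy between the separate, relaxed molecules of the two sides at ωB97M-V/def2-TZVP//B3LYP-D3(BJ)/def2-SVP in the gas phase lies 7.7 kcal/mol under the calculated value. The path carries a reaction energy that comes to 8.6 kcal/mol between the minima at the two ends of the path, in electronic energy at ωB97M-V/def2-TZVP//B3LYP-D3(BJ)/def2-SVP in the gas phase.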